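In `O=[C:5]=[CH:1]/[CH:7]=[C:9](/Cc1ccccc1)[CH:3]=[CH2:8]>>O=[C:5]1[CH2:8][CH:3]=[C:9](Cc2ccccc2)[CH:7]=[CH:1]1`, C5 on the left is a ketene carbon, double-bonded to oxygen and to C1 and carrying no hydrogen, while C8 is a methylene end, double-bonded to C3 and carrying two hydrogens. The step drawn here, read from left to right, is a six-electron ring closure of a dienylketene to a cyclohexa-2,4-dienone. The reactant is an open chain of six carbons, C5, C1, C7, C9, C3 and C8, with the ketene at one end and a vinyl group at the other. Its one branch is a benzyl group on C9, a methylene joined to a phenyl ring. C1, C7 and C3 each carry one hydrogen. The product is a six-membered ring ketone. Its ring runs from C5 through C8, C3, C9, C7 and C1 and back to C5, with C5 as the carbonyl carbon and C8 as the ring methylene. C5-C8 is the new bond, and it closes the ring. No bonded pair on the left is parted on the right. C5-C1 drops to a single bond, C1-C7 rises to a double bond, C7-C9 drops to a single bond, C9-C3 rises to a double bond, and C3-C8 drops to a single bond. Each reaction energy is taken between the minima at the two ends of the path; one set of geometries, optimised at B3LYP-D3(BJ)/def2-SVP, serves both levels; electronic energies in the gas phase are used throughout. This step's reaction energy is -30.0 kcal/mol at B3LYP-D3(BJ)/def2-SVP and -27.7 kcal/mol at B3LYP-D3(BJ)/def2-TZVP; the shift is +2.3 kcal/mol. Among the 67 steps counted for this class, the shift has its median at +2.7 kcal/mol; +2.2 kcal/mol to +3.1 kcal/mol holds eight of ten; this step, one of those counted, lies inside that span. For a further step in this class, the class's rule gives that step's reaction energy at B3LYP-D3(BJ)/def2-TZVP as the one at B3LYP-D3(BJ)/def2-SVP plus 2.7 kcal/mol, give or take 0.5 kcal/mol, as far as that span reaches from the median; the margin tells how well the one level can stand in for the other in this class, not how accurate either is. On this step: -30.0 kcal/mol plus 2.7 kcal/mol gives -27.3 kcal/mol, against -27.7 kcal/mol at B3LYP-D3(BJ)/def2-TZVP, 0.4 kcal/mol away, inside the margin.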